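Notes for later.

`C/[N:5]=[N+:7](\C)[N-:6]C1CC1.C1C[CH:9]=[CH:1]O1>>C[N:5]1[N:7](C)[N:6](C2CC2)[C@@H:1]2OCC[C@H:9]12`

`C/[N:5]=[N+:7](\C)[N-:6]C(=O)C(F)(F)F.C1C[CH:9]=[CH:1]O1>>C[N:5]1[N:7](C)[N:6](C(=O)C(F)(F)F)[C@@H:1]2OCC[C@H:9]12`

Each of the two reactions drawn here, read from left to right, is a 1,3-dipolar cycloaddition of an azimine to an alkene.

One thing differs between the two drawings: the group on N6, and every other atom is the same. The azimine is an open chain of three nitrogens, N5, N7 and N6. N5 carries a methyl group and is double-bonded to N7. N7 carries the second methyl group and the formal positive charge. N6 carries the formal negative charge and the varied group. In the cyclopropyl member that group is a three-carbon ring, joined to N6 through one ring carbon. In the trifluoroacetyl member it is a carbonyl group, joined to N6 through the carbonyl carbon, and that carbon also bears a trifluoromethyl group.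

The alkene partner in both is a dihydrofuran, a ring of five atoms with one oxygen. C1 is bonded to that oxygen and double-bonded to C9, and C9 is bonded to a ring methylene.

Two bonds form: N5-C9 and N6-C1. C9-C1 drops to a single bond, N5-N7 drops to a single bond, and nothing is drawn as breaking. The varied group sits directly on a reacting atom. N6 is one end of the new bond N6-C1.

Each product is a fused bicycle: a new ring of five atoms, N5, N7, N6, C1 and C9, shares C1-C9 with the oxygen ring. It carries no formal charges, the methyl groups stay on N5 and N7, and N6 keeps its group.

Both members' barriers are counted from the separated molecules; electronic energy and the gas phase apply to every barrier here; at 1.0 kcal/mol or less a gap counts as too close to call; the energies at both levels rest on the geometries optimised at B3LYP-D3(BJ)/def2-SVP. Each member's transition state is the endo one; the exo paths are not compared here.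

The barriers at B3LYP-D3(BJ)/def2-SVP are 14.3 kcal/mol for the cyclopropyl member and 3.0 kcal/mol for the trifluoroacetyl member: the two lie 11.3 kcal/mol apart, and the trifluoroacetyl member has the lower barrier.

At ωB97M-V/def2-TZVP the calculation gives 20.0 kcal/mol for the cyclopropyl member and 13.0 kcal/mol for the trifluoroacetyl member; the gap is 7.0 kcal/mol, and the lower barrier is the trifluoroacetyl member's.

From B3LYP-D3(BJ)/def2-SVP to ωB97M-V/def2-TZVP the cyclopropyl member's barrier moves by +5.7 kcal/mol and the trifluoroacetyl member's by +10.0 kcal/mol; with its sign, as the trifluoroacetyl member's barrier less the cyclopropyl member's, the gap reads -11.3 kcal/mol and then -7.0 kcal/mol: a move of 4.3 kcal/mol.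

Taking the counted pairs of the class together, 189 pairs of 162 reactions, by size, the median move is 7.7 kcal/mol for a barrier and 0.8 kcal/mol for a gap, and eight gaps of ten move by 1.4 kcal/mol or less; among the 117 pairs with a called gap at B3LYP-D3(BJ)/def2-SVP the order is the same at ωB97M-V/def2-TZVP for 91, the other way round for none and too close to call for 26; this pair is one of those counted.

Where a further pair of the class comes in, the gap at ωB97M-V/def2-TZVP is estimated as the gap at B3LYP-D3(BJ)/def2-SVP, plus or minus 1.4 kcal/mol in eight cases of ten; a barrier by itself moves by 7.7 kcal/mol in the median, at least twice as far as a gap (0.8 kcal/mol); how true either level is lies outside these numbers.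

This pair's own move of the gap, 4.3 kcal/mol, lies beyond the 1.4 kcal/mol that covers eight cases of ten; the pair's order holds: the trifluoroacetyl member has the lower barrier at B3LYP-D3(BJ)/def2-SVP and at ωB97M-V/def2-TZVP.

How often such an estimate holds was counted on some computed cases of the class; for further cases it may hold less often.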